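The bonds that have to be made and broken are read from the labels of the reaction as drawn: `C/[N+:4]([CH2-:6])=[CH:3]/c1ccc([N+](=O)[O-])cc1.C[C:1]#[CH:2]>>C[N:4]1[CH2:6][C:1](C)=[CH:2][C@H:3]1c1ccc([N+](=O)[O-])cc1`. As drawn, from left to right, this step is a 1,3-dipolar cycloaddition of an azomethine ylide to an alkyne.

Two bonds have to be made, C3-C2 and C6-C1, and no pair of bonded atoms comes apart as drawn. The ylide is an open chain of three heavy atoms, C3, N4 and C6, with a formal positive charge on N4 and a formal negative charge on C6. N4 is doubly bonded to C3, singly bonded to C6, and carries a methyl group. C3 carries one hydrogen and a benzene ring with a nitro group para to C3. C6 is a methylene end. The alkyne is propyne: C1 carries the methyl group and C2 the terminal hydrogen. The drawing pairs the ends of the two molecules in one specific way. C2, the carbon with the hydrogen, bonds to C3, the carbon with the aryl ring, while C1, the carbon with the methyl group, bonds to C6, the methylene end. C2-C1 is a triple bond in propyne and a double bond in the product, and C3-N4 goes from a double bond to a single bond. The new ring has five members, and it closes through C3-C2 and C6-C1. N4 is a neutral amine nitrogen in this ring, C6 is an uncharged ring methylene, and C3 is a stereocentre.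

In the steps of this class two molecules meet at the saddle point; either barrier is a height above the separated molecules; energies, harmonic frequencies and geometries are from B3LYP-D3(BJ)/def2-SVP, gas phase. Zero-point energy is what a molecule's vibrations keep at absolute zero; a barrier takes in its change from starting point to saddle point. +1.1 kcal/mol: that is the correction of this step, whose barrier is 2.9 kcal/mol in electronic energy and 4.0 kcal/mol with zero-point energy. The class is counted over 209 steps: their median correction is +1.2 kcal/mol, and four in five of them fall between +0.7 kcal/mol and +1.6 kcal/mol; the step told here lies inside that range. An estimate for a further step of the class: its electronic barrier and 1.2 kcal/mol on top, give or take 0.5 kcal/mol; at least four counted steps in five bear that out. Here: 4.1 kcal/mol by the sum, 4.0 kcal/mol by the calculation: 0.1 kcal/mol apart, inside the margin.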